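In `C[C@@:2]12[N:3]=[N:4][C@@H:7]([N:11]=[N:8]1)[C:6](C)=[CH:10]2>>C[c:2]1[n:3][n:4][cH:7][c:6](C)[cH:10]1.[N:11]#[N:8]`, which bonds have to be made and broken, and how far does the barrier of this step depend on the kind of calculation?

The step drawn here, read from left to right, is a retro-Diels-Alder loss of dinitrogen from the bicyclic adduct of an azine and an alkyne. The bonds to name are C2-N8 and N11-C7: both break, and no new bond joins atoms that were apart. In the reactant, C2 and C7 are the two bridgeheads. C2 bears a methyl group and is bonded to N3, N8 and C10; C7 bears a hydrogen and is bonded to N4, N11 and C6. Three bridges of two atoms run between them: N3 and N4, N8 and N11, and C10 and C6, each pair joined by a double bond. C6 bears the second methyl group and C10 a hydrogen. Any two bridges make a six-membered ring. N8 and N11 leave as `[N:11]#[N:8]`, and N8-N11 rises to a triple bond. What is new in `C[c:6]1[cH:7][n:4][n:3][c:2](C)[cH:10]1` is a single six-membered ring with neighbouring nitrogens, in which C2 and C7 have three neighbours each. C2-N3, C2-C10, C7-N4 and C7-C6 gain double-bond character, and N4-N3 and C6-C10 each give up part of their double bond.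

Gas phase, electronic energies, barriers from the reactant at its lowest located minimum; the geometries come from B3LYP-D3(BJ)/def2-SVP. This step's barrier is 1.1 kcal/mol at B3LYP-D3(BJ)/def2-SVP and 2.1 kcal/mol at ωB97M-V/def2-TZVP: it moves by +1.0 kcal/mol. Eight of ten of the 54 steps of its class computed alike show a move between +0.7 kcal/mol and +1.1 kcal/mol, with a median of +0.9 kcal/mol: this step lies inside that span. For a next step of this class computed alike, add the class's median to its barrier at B3LYP-D3(BJ)/def2-SVP and allow 0.2 kcal/mol either way for the barrier at ωB97M-V/def2-TZVP: in the class itself that held for eight of ten or more of the steps. If nothing is added, this step's barrier at B3LYP-D3(BJ)/def2-SVP is 1.0 kcal/mol off the one at ωB97M-V/def2-TZVP; the sum with the median is 2.0 kcal/mol, 0.1 kcal/mol the distance left: within the allowance. This step is one of the 54 steps counted.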